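`c12C[C@@H](Oc1ccc(c2)[CH:7]=[O:9])Cn1cc(-c2ccccc2)nn1.CC1S[C:3]N(C=1C)C.CO`

How far apart are C7 and C3 at the transition state? I write the step down before I answer.

`c12C[C@@H](Oc1ccc(c2)[CH:7]=[O:9])Cn1cc(-c2ccccc2)nn1.CC1S[C:3]N(C=1C)C.CO>>C1[C@@H](Oc2ccc(cc12)[C@@H:7]([O-:9])[c:3]1sc(c(C)[n+]1C)C)Cn1cc(nn1)-c1ccccc1.CO`

The step is an addition of an N-heterocyclic carbene to an aldehyde, with methanol beside the oxygen.

I read the left side. C7 is the aldehyde carbon. It carries one hydrogen and O9, and it stands on the benzene ring of the substrate. That benzene ring is fused to a five-membered ring holding an oxygen. A triazole with a phenyl group hangs from this ring through a methylene. C3 is the carbene carbon of the trimethylthiazolylidene. It sits between a nitrogen and a sulfur in a five-membered ring, and it carries no hydrogen. Methanol stands on both sides as drawn.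

Now the right side. C7-C3 forms. I fix one term here: the bond orders are Wiberg values, by GFN2-xTB. O9-C7 turns into a single bond in the product. That leaves me with two questions. How long is the forming bond at the transition state? How much double-bond character does O9-C7 keep there?

I take the forming bond now. The computed structure shows a C7-C3 separation of 2.07 Å in the transition state and a bond order of 0.36 for C7-C3. The carbonyl bond shows a bond order of 1.57 for O9-C7. Beside these I set C7-C3 at 1.53 Å at the end of the path.

Next I ask how high the barrier is. I fix the terms for energy: the scale is gas-phase electronic energy, from the minimum on the reactant side; in that minimum the molecules form a single complex. OrbMol v2 (a neural network potential) yielded both geometries and energies. The potential stands in for ωB97M-V with def2-TZVPD. Each electronic energy holds a correction from a small network taught on related steps at the potential's target DFT level. The calculation gives this step a 9.0 kcal/mol barrier. The start is one located arrangement of the partners, in one conformer, which need not be the lowest.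

And where does the step finish? I close with a reaction energy of -3.2 kcal/mol from the first minimum to the last, where the products stay together as one complex. The drawing leaves out a hydrogen bond from a hydroxyl hydrogen of the methanol to O9, present at all three points.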